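In `COC[C:6]1=[CH:8][CH2:9][N:4]=[N:1][C@H:5]1C>>COC/[C:6]([CH:8]=[CH2:9])=[CH:5]\C.[N:4]#[N:1]`, a methyl group sits on C5 and a methoxymethyl group sits on C6, the ring carbon bonded to it. As drawn, from left to right, this step is a retro-Diels-Alder loss of dinitrogen from a 3,6-dihydropyridazine to a diene.

The left side is one molecule, `COC[C:6]1=[CH:8][CH2:9][N:4]=[N:1][C@H:5]1C`, a six-membered ring of four carbons and two nitrogens, with the two nitrogens bonded to each other and a carbon-carbon double bond on the opposite side of the ring. C5 carries one hydrogen beside its methyl group and is the one stereocentre drawn. C9 is a ring methylene, and C8 carries one hydrogen. The right side is two molecules: the open-chain diene `C=C/C(=C/C)COC` and dinitrogen, `N#N`.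

Two bonds break, C9-N4 and C5-N1, and these are the two links between the nitrogens and the carbon framework. No pair of atoms that is apart on the left is bonded on the right. The new features are changes of bond type between atoms already joined. N1-N4, drawn double in the ring, is the triple bond of dinitrogen. C9-C8 rises to a double bond, C6-C5 rises to a double bond, and C8-C6 drops to a single bond. In the diene, C9 is the methylene end, C8 and C6 are the inner carbons, and C5 is the other end, bearing the methyl group. The stereocentre at C5 is gone, and the product as drawn has the methyl group and the methoxymethyl group cis across C6-C5.

In this class one molecule becomes two; both reaction energies are differences between the separate, relaxed molecules of the two sides, product side less reactant side; geometries, harmonic frequencies and energies are all computed at B3LYP-D3(BJ)/def2-SVP in the gas phase. A correction of -4.1 kcal/mol leads from this step's reaction energy of -30.1 kcal/mol in electronic energy to -34.2 kcal/mol with zero-point energy. Splitting one molecule into two turns some vibrations into free motion; each vibration holds zero-point energy even at absolute zero, and the product side carries less of that energy. Across all classes, over 8,144 computed steps in which one molecule becomes two (none larger than 24 non-hydrogen atoms), the middle one of the corrections is -3.8 kcal/mol; four in five stay between -5.0 kcal/mol and -2.4 kcal/mol; a step of an unknown class can go by this: take 3.8 kcal/mol off its electronic reaction energy, give or take 1.4 kcal/mol. The 345 steps counted for this class have their median correction at -4.0 kcal/mol, and four in five of the corrections lie between -4.3 kcal/mol and -3.7 kcal/mol; this step's own correction lies inside that range. The reaction energy with zero-point energy of a further step of this class is estimated by its electronic reaction energy less 4.0 kcal/mol, the margin being 0.3 kcal/mol, as far as that range reaches from the median; neither margin says how accurate a reaction energy is at this level: each measures the spread of the correction. Here the rule by the count of molecules yields -33.9 kcal/mol and the calculation -34.2 kcal/mol: a gap of 0.3 kcal/mol, inside that rule's margin of 1.4 kcal/mol. By the class's median, -30.1 kcal/mol less 4.0 kcal/mol, the estimate for this step is -34.1 kcal/mol: a gap of 0.1 kcal/mol to the computed -34.2 kcal/mol, inside the class's margin of 0.3 kcal/mol; on this step the class's rule is the closer of the two.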